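Start with the groups along the carbon chain in this reaction: `Clc1ccc([C:2](=[CH2:9])/[CH:3]=[CH:7]\[CH3:5])cc1>>Clc1ccc(/[C:2]([CH3:9])=[CH:3]/[CH:7]=[CH2:5])cc1`. C2 carries the chlorophenyl ring, a benzene ring with chlorine opposite the point where the chain is attached, and C2 itself has no hydrogen. On one side of C2 stands C9, a terminal methylene joined to C2 by a double bond. On the other side stands C3, and C3 is joined to C7 by a second double bond. C3 and C7 have one hydrogen each. C7 carries C5, a methyl group, and H5 is one of its three hydrogens. So the reactant is a diene running from C9 to C7, with a methyl group attached at the C7 end. As drawn, C2 and C5 stand on the same side of the double bond between C3 and C7.

Now look at the right-hand side. What has become of the two ends of the chain? C9 is now a methyl group on C2, and it holds the former H5. C5 is now a terminal methylene. You still have a diene, but its double bonds now lie between C2 and C3 and between C7 and C5. Which atom has changed its partner? Only one: H5, which has passed from one end of a row of five carbons, C5, C7, C3, C2, C9, to the other. The carbon skeleton stays intact, and the chlorophenyl ring stays on C2. How high is the barrier to this transfer of H5?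

Energies are electronic, at B3LYP-D3(BJ)/def2-SVP; the barrier is counted from the minimum at the reactant end of the path; each number in a solvent rests on single points at the gas-phase geometries and is set against the gas phase; 0.5 kcal/mol or less counts as about the same. For this step the calculation gives a barrier of 32.2 kcal/mol in the gas phase. In the conductor-like model acetonitrile lowers the barrier by 0.2 kcal/mol and toluene lowers it by 0.1 kcal/mol: both count as about the same as in the gas phase. In SMD acetonitrile lowers the barrier by 0.4 kcal/mol and toluene lowers it by 0.2 kcal/mol: both count as about the same as in the gas phase. Which of the two continuum models is used, the conductor-like one or SMD, moves the barrier by no more than 0.5 kcal/mol for either solvent. Charges are IAO charges. The named atoms are the five chain carbons C2, C3, C5, C7 and C9 and the travelling hydrogen H5: H5-C5 breaks, H5-C9 forms, C5-C7 rises to a double bond, C3-C2 rises to a double bond, C7-C3 drops to a single bond and C2-C9 drops to a single bond. At the transition state the named atoms bear about as much charge, signs aside, as at the reactant end of the path. Of every 100 steps computed alike whose named atoms bear about as much charge, signs aside, at the transition state, acetonitrile in the conductor-like model lowers the barrier in 48, leaves it about the same in 35 and raises it in 17: this step is one of the 35 with about the same barrier; in SMD acetonitrile leaves this step's barrier about the same.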